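`[BH3-:3][NH3+:7].C/[N:2]=[CH:4]/CC(F)(F)F>>[BH2:3][NH2:7].C[NH:2][CH2:4]CC(F)(F)F`

`[BH3-:3][NH3+:7].C/[N:2]=[CH:4]/CC(F)F>>[BH2:3][NH2:7].C[NH:2][CH2:4]CC(F)F`

The two reactions drawn here belong to one class: read from left to right, each is a transfer of two hydrogens from an amine borane to an imine.

The single change between the two structures: the trifluoromethyl member ends its imine side chain in a carbon bearing three fluorines, and the difluoromethyl member ends it in a carbon bearing two fluorines and one hydrogen. Everything else is drawn alike. The two transferred hydrogens come from the amine borane, drawn with B3 bonded to N7, a formal minus charge on B3 and a formal plus charge on N7; H3 is one of the three hydrogens on B3, and H7 is one of the three on N7. The partner is an imine: N2 carries a methyl group and is double-bonded to C4, and C4 carries one hydrogen and the fluorinated side chain. In both members, H7-N7 breaks and H7-N2 forms, while B3-H3 breaks and H3-C4 forms. C4-N2 drops to a single bond. The changed group sits on no reacting atom but on a neighbour of one: a methylene carbon stands between it and C4. The products are the neutral aminoborane, with B3 bonded to N7, and a secondary amine, where N2 bears the former H7 and the methyl group and C4 is a methylene bearing the former H3 and the side chain.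

The geometries come from B3LYP-D3(BJ)/def2-SVP for both kinds of energy, the harmonic frequencies from the same level; which barrier is the lower is said only for gaps over 1.0 kcal/mol; the two barriers have the same kind of zero: the separated molecules; all barriers here come from one level, B3LYP-D3(BJ)/def2-SVP, in the gas phase; a free energy here means 298.15 K and an ideal gas at 1 atm for every molecule; the free energy, unlike the electronic energy, counts that two separate molecules give up free motion to reach one saddle point.

In electronic energy the barrier is 5.2 kcal/mol for the trifluoromethyl member and 3.4 kcal/mol for the difluoromethyl member; between the two lies a gap of 1.8 kcal/mol, the difluoromethyl member being the lower.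

The barriers in free energy are 15.0 kcal/mol for the trifluoromethyl member and 14.5 kcal/mol for the difluoromethyl member; the gap, 0.5 kcal/mol, is too close to call.

Between electronic energy and free energy the two barriers move by +9.8 kcal/mol (the trifluoromethyl member) and +11.1 kcal/mol (the difluoromethyl member); the gap between the two, counted as the difluoromethyl member's barrier less the trifluoromethyl member's, changes from -1.8 kcal/mol to -0.5 kcal/mol, by 1.3 kcal/mol.

With 78 pairs of 80 reactions of this class counted, a gap moves by 0.6 kcal/mol in the median where a barrier moves by 10.5 kcal/mol (sizes alone), and by 1.1 kcal/mol or less in eight pairs of ten; among the 46 pairs with a called gap in electronic energy the order is the same in free energy for 34, the other way round for none and too close to call for 12; the count takes in this pair too.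

With a further pair of the class in view, carry the gap over from electronic energy to free energy unchanged and allow 1.1 kcal/mol, which covers eight cases of ten; a barrier by itself moves by 10.5 kcal/mol in the median, at least twice as far as a gap (0.6 kcal/mol); the 1.1 kcal/mol comes from the spread of the gaps' moves and says nothing of the error of the harmonic treatment.

This pair's own move of the gap, 1.3 kcal/mol, lies beyond the 1.1 kcal/mol that covers eight cases of ten; the order of the two is called in electronic energy and too close to call in free energy.

How often such an estimate holds was counted on some computed cases of the class; for further cases it may hold less often.

Outside that comparison, on the same geometries, the more reliable ωB97M-V/def2-TZVP gives electronic barriers of 13.1 kcal/mol for the trifluoromethyl member and 12.2 kcal/mol for the difluoromethyl member.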